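`[H]/[N:8]=[CH:6]/[O:3][C:2](=C)N`

The ring of atoms in which the bonds change has four members at the saddle point, C2, O3, C6 and N8, and the reaction as drawn is `[H]/[N:8]=[CH:6]/[O:3][C:2](=C)N>>C=[C:2](N)[NH:8][CH:6]=[O:3]`. The steps classed with this one are steps that start from one molecule, taken from two public data sets and computed anew; they share one pattern of bonds with it: a carbon-nitrogen bond forms, a carbon-oxygen bond breaks, a carbon-oxygen single bond becomes a double bond and a carbon-nitrogen double bond becomes a single bond. Of a structure only the changing bonds, and which of them have an atom in common, decide on membership; 9 non-hydrogen atoms is the largest member's size.

What is the reactant? It is an open chain in which O3 joins C2 to C6, and N8 stands at the end of the reacting atoms, bound to C6 by a double bond.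

What sits at these atoms? C2 carries an amino group and, through a carbon-carbon double bond, a methylene end. C6 carries one hydrogen and N8 carries one hydrogen. O3 carries nothing beyond its two carbon neighbours.

Which bonds change? In the reactant, O3 and C6 lie between C2 and N8 along the chain. C2-N8 forms as a new bond and C2-O3 breaks. C6-O3 rises to a double bond, and C6-N8 drops to a single bond.

What is new in the product, `C=[C:2](N)[NH:8][CH:6]=[O:3]`? N8 now links C2 to C6, and C2 bears N8 where it bore O3. O3 is a carbonyl oxygen bound to C6 alone, and C6, with its hydrogen, is a formyl group on N8.

B3LYP-D3(BJ)/def2-SVP for energies, geometries and harmonic frequencies alike, an ideal gas at 298.15 K and 1 atm; in this class one molecule passes through the saddle point, and barriers count from the minimum at the reactant end of the path. The Gibbs free energy of activation is the electronic barrier plus the changes in zero-point energy and thermal enthalpy, plus the entropy term, which is minus the temperature times the change in entropy. A correction of -2.6 kcal/mol leads from this step's barrier of 45.4 kcal/mol in electronic energy to 42.8 kcal/mol in free energy. By itself the entropy term is -0.2 kcal/mol: on one molecule's way to the saddle point, translation and nearly all rotation stay as they were. In the 46 steps counted for this class the median correction is -1.9 kcal/mol, four in five from -3.6 kcal/mol to -0.4 kcal/mol; this step's correction lies inside that range. Taking 1.9 kcal/mol off the electronic barrier of each of these steps gave the one in free energy to within 1.7 kcal/mol in at least four cases in five: the margin to keep. Checked on this step itself: 43.5 kcal/mol from the rule, 42.8 kcal/mol from the calculation, a distance of 0.7 kcal/mol, inside the margin.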